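`CO[c:1]1o[cH:4][cH:6][cH:2]1.O=C[C:9](Cl)=[CH2:5]`

The ring first. At the saddle point the reacting atoms form a ring of six: C1, C2, C6, C4, C9, C5. I trace it on the structures. The furan is `CO[c:1]1o[cH:4][cH:6][cH:2]1`. It carries a methoxy group on C1, and C4 sits on the other side of the ring oxygen. The alkene is `O=C[C:9](Cl)=[CH2:5]`. C9 bears the chlorine and the aldehyde group, and C5 is the methylene end.

Now the bonds. C1-C5 forms. C4-C9 forms. C1-C2 drops to a single bond, and so does C6-C4. C2-C6 rises to a double bond. C5-C9 drops to a single bond. The product is `CO[C@:1]12O[C@H:4]([CH:6]=[CH:2]1)[C@@:9](Cl)(C=O)[CH2:5]2`, with an oxygen bridge from C1 to C4. The approach in the calculation is exo, with the alkene partner s-cis.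

I commit to that picture and move to energies. One convention before any number: unless something else is named, an energy here is an electronic energy at B3LYP-D3(BJ)/def2-SVP in the gas phase, and a barrier is counted from the separated molecules. The saddle point and the minima on both sides were optimised at B3LYP-D3(BJ)/def2-SVP, and every other level is a single point on those geometries.

How high is the barrier at the geometry's own level? The calculation finds a barrier in electronic energy above the separated molecules at B3LYP-D3(BJ)/def2-SVP in the gas phase that comes to 11.0 kcal/mol. And where does the product end up? I note a -12.8 kcal/mol reaction energy in electronic energy between the separate, relaxed molecules of the two sides at B3LYP-D3(BJ)/def2-SVP in the gas phase.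

What does the number become at another level? I take the levels one after another. For the barrier I get a barrier in electronic energy above the separated molecules at M06-2X/6-311+G(d,p)//B3LYP-D3(BJ)/def2-SVP in the gas phase that comes to 12.8 kcal/mol. As for the shift, set against B3LYP-D3(BJ)/def2-SVP, M06-2X/6-311+G(d,p)//B3LYP-D3(BJ)/def2-SVP raises the barrier, counted from the separated molecules, by 1.8 kcal/mol, both in electronic energy in the gas phase. The product side comes with a -17.1 kcal/mol reaction energy in electronic energy between the separate, relaxed molecules of the two sides at M06-2X/6-311+G(d,p)//B3LYP-D3(BJ)/def2-SVP in the gas phase.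

Then the third level. On the same geometries I obtain a barrier in electronic energy above the separated molecules at ωB97X-D/6-311+G(d,p)//B3LYP-D3(BJ)/def2-SVP in the gas phase that comes to 15.6 kcal/mol. The reaction comes out with a -16.6 kcal/mol reaction energy in electronic energy between the separate, relaxed molecules of the two sides at ωB97X-D/6-311+G(d,p)//B3LYP-D3(BJ)/def2-SVP in the gas phase. As for this shift, set against B3LYP-D3(BJ)/def2-SVP, ωB97X-D/6-311+G(d,p)//B3LYP-D3(BJ)/def2-SVP raises the barrier, counted from the separated molecules, by 4.6 kcal/mol, both in electronic energy in the gas phase.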